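`CN(C)C(=O)[CH:3]=[N+:7]=[N-:6].C1[CH:4]=[CH:8]1`

The ring of the reacting atoms at the saddle point has five members, C3, N7, N6, C8 and C4 taken in turn, and the step reads `CN(C)C(=O)[CH:3]=[N+:7]=[N-:6].C1[CH:4]=[CH:8]1>>CN(C)C(=O)[C@@H:3]1[N:7]=[N:6][C@H:8]2C[C@@H:4]12`. The step drawn here, read from left to right, is a 1,3-dipolar cycloaddition of a diazo compound to an alkene.

Note to self, left-hand molecule: the diazo compound. C3, N7 and N6 make a chain, with C3 double-bonded to N7 and N7 double-bonded to N6. N7 carries the formal plus charge, N6 carries the formal minus charge, and C3 has no formal charge. C3 holds one hydrogen and the dimethylamide group, attached through its carbonyl carbon; the amide nitrogen bears two methyl groups.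

Right-hand molecule: cyclopropene, a three-membered carbon ring. C4 and C8 are its two alkene carbons, each with one hydrogen, and the third ring atom is an unlabelled methylene carbon bonded to both.

Two bonds form. C3-C4 joins the carbon end of the diazo chain to one alkene carbon, and N6-C8 joins the nitrogen end to the other. C3-N7 drops to a single bond. C4-C8 drops to a single bond. N7-N6 is drawn as a double bond on both sides of the arrow, and the formal charges on N7 and N6 are absent on the right.

New in the product is a ring of three carbons and two nitrogens, fused to the three-membered ring along C4-C8, with N7-N6 as its double bond. C3 now bears its hydrogen, the amide group, N7 and C4, and C8 now bears N6 beside its hydrogen, C4 and the methylene carbon. C3, C4 and C8 are drawn as stereocentres.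

In this class two molecules meet at the saddle point; level, geometries and harmonic frequencies: B3LYP-D3(BJ)/def2-SVP; ideal gases, 298.15 K, 1 atm each; barriers count from the separated molecules. From electronic to Gibbs free energy a barrier adds three changes: zero-point energy, thermal enthalpy, and entropy times minus the temperature. The barrier goes from 8.1 kcal/mol in electronic energy to 21.5 kcal/mol in free energy: by +13.4 kcal/mol. Two molecules become one unit at the saddle point, so free motion turns into vibration: the entropy term alone comes to +12.8 kcal/mol. Over 641 counted reactions of the class: a median of +14.4 kcal/mol, +13.4 kcal/mol to +15.5 kcal/mol for four in five; here it lies at the lower end of that range. What to try on a further reaction of the class: add 14.4 kcal/mol, allow a margin of 1.1 kcal/mol; at least four cases in five stayed inside that. Here: 8.1 kcal/mol plus 14.4 kcal/mol makes 22.5 kcal/mol, against 21.5 kcal/mol computed: 1.0 kcal/mol apart, inside the margin.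

How often such an estimate holds was counted on some computed cases of the class; for further cases it may hold less often.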